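`CO[B:1](OC)[CH2:4]/[CH:2]=[CH:3]/Cl.FC(F)[CH:8]=[O:5]`

The ring of atoms in which the bonds change has six members at the saddle point, in a boat: B1, C4, C2, C3, C8 and O5. Both molecules can be read straight from the drawing. In `CO[B:1]([CH2:4]/[CH:2]=[CH:3]/Cl)OC`, boron B1 carries two methoxy groups and the methylene carbon C4. C4 is joined to C2, C2 is double-bonded to C3, and C3 bears a chlorine. In the aldehyde `[O:5]=[CH:8]C(F)F`, carbon C8 bears a difluoromethyl group and is double-bonded to O5.

The product is `[CH2:4]=[CH:2][C@H:3](Cl)[C@H:8]([O:5][B:1](OC)OC)C(F)F`. To get there, C3-C8 forms, B1-O5 forms and C4-B1 breaks. Along the way, C2-C4 rises to a double bond, C3-C2 drops to a single bond and O5-C8 drops to a single bond. The chlorine stays on C3, and the two methoxy groups stay on B1.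

The step drawn here, read from left to right, is an allylboration of an aldehyde.

The saddle point and the minima on both sides were optimised at B3LYP-D3(BJ)/def2-SVP, and every other level here is a single point on those geometries. A barrier in a paper is always a barrier at some level, so I read the level before I read the number. How high is the barrier of this step? How far does that number differ from level to level? And what does the reaction energy come to at each of them?

To keep the numbers straight, barriers are counted from the separated molecules; unless something else is named they are given in electronic energy, in the gas phase, at B3LYP-D3(BJ)/def2-SVP.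

Take the shifts before the barriers. To start, in electronic energy in the gas phase, the change from B3LYP-D3(BJ)/def2-SVP to B3LYP/6-31G(d)//B3LYP-D3(BJ)/def2-SVP raises the barrier, counted from the separated molecules, by 10.8 kcal/mol. Two levels remain, and they share a basis set. For the first of them, in electronic energy in the gas phase, the change from B3LYP-D3(BJ)/def2-SVP to M06-2X/def2-TZVP//B3LYP-D3(BJ)/def2-SVP raises the barrier, counted from the separated molecules, by 6.4 kcal/mol. For the second, in electronic energy in the gas phase, the change from B3LYP-D3(BJ)/def2-SVP to ωB97X-D/def2-TZVP//B3LYP-D3(BJ)/def2-SVP raises the barrier, counted from the separated molecules, by 11.6 kcal/mol.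

Now the barriers themselves, in the same order of levels. On the geometries optimised at B3LYP-D3(BJ)/def2-SVP, the saddle point's and those of the minima on both sides, the barrier in electronic energy above the separated molecules in the gas phase comes to 4.9 kcal/mol at B3LYP-D3(BJ)/def2-SVP, 15.6 kcal/mol at B3LYP/6-31G(d), 11.2 kcal/mol at M06-2X/def2-TZVP and 16.5 kcal/mol at ωB97X-D/def2-TZVP.

That leaves the whole step, from the two starting molecules to the product. The calculation puts it at a reaction energy of -53.7 kcal/mol in electronic energy between the separate, relaxed molecules of the two sides at B3LYP-D3(BJ)/def2-SVP in the gas phase. Next in the same order stands a reaction energy of -46.1 kcal/mol in electronic energy between the separate, relaxed molecules of the two sides at B3LYP/6-31G(d)//B3LYP-D3(BJ)/def2-SVP in the gas phase. Then comes a reaction energy of -53.1 kcal/mol in electronic energy between the separate, relaxed molecules of the two sides at M06-2X/def2-TZVP//B3LYP-D3(BJ)/def2-SVP in the gas phase. The last of the four is a reaction energy of -46.8 kcal/mol in electronic energy between the separate, relaxed molecules of the two sides at ωB97X-D/def2-TZVP//B3LYP-D3(BJ)/def2-SVP in the gas phase.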